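On seeing the structures, the forecaster thought of a shift of a carbon group onto a carbonyl carbon, with a molecule of the second reactant split across the skeleton. Let me set the scene for you before we follow that thought. In this case partner A is `C[C:7](=[O:9])[CH:3](C)[CH:1](N)N`, which bears C1, C3, C7 and O9, and partner B is `[OH2:5]`, which bears O5 and H5. Read the drawn structures with me. C1 carries two amino groups and sits on C3, and C3 sits on the carbonyl carbon C7. In the product C1 is attached to C7, C3 bears a hydroxyl group made from O5, and O9 carries the former H5. Three bonds form and two break, and the reacting atoms make a ring of six at the saddle point.

What did the forecaster make of that? The forecaster reasoned that so many bonds changing at once would leave the step no good way to stage itself. It reasoned that the path should run through a tight and highly organised arrangement. The forecaster thought that the two amino groups on C1 could help the migration somewhat, and it thought that the methyl groups would help only mildly. The forecaster judged the second reactant to be a poor nucleophile and a poor proton source without a surrounding medium. From this it expected a very high barrier. For the geometry, the forecaster pictured the new carbon-carbon bond as partly made at the saddle point. It expected the oxygen-hydrogen bond that has to go to be stretched but still present. The forecaster assumed that forming and breaking would have gone comparably far, and it concluded that the transition state should be central.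

Now to the calculation, beginning with the geometry. How close has C1 come to its new neighbour? The optimised saddle point has a C7-C1 distance of 1.86 Å at the transition state, and the path ends with a C7-C1 distance of 1.56 Å at the product end of the path. The blind forecast of 2.05 Å for C7-C1 at the transition state was 0.19 Å too long. And the bond that holds H5 on its oxygen? You start from an O5-H5 distance of 0.98 Å at the reactant end of the path and arrive at an O5-H5 distance of 1.05 Å at the transition state. On this second distance, the forecast of 1.20 Å for O5-H5 was 0.15 Å too long, which counts as a hit.

Next you want to know how the bonds share the work. A convention is needed here: charges are IAO charges and bond orders are Wiberg bond orders in the IAO basis, at B3LYP-D3(BJ)/def2-SVP. At the saddle point you find C1-C3 with a bond order of 0.16 at the transition state and C7-C1 with a bond order of 0.54. Measured as progress, C1-C3 has covered 83% of the way to its product bond order, while C7-C1 has covered 57% of the way to its product bond order. In this pair of bonds, breaking has run further ahead of forming than the forecaster assumed. For the two bonds to H5, at the transition state, O5-H5 and O9-H5 are about equally far along. As for the sequence, along the path C1-C3 changes before C7-C1, and along the path the bonds change in one stage. The overall measure is this: on average the several forming and breaking bonds stand at 41% of their change in bond order at the transition state. Where does that put the saddle point? The blind forecast that the transition state would be central holds: the transition state is central.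

How high is the climb? Before any energy, note the convention: the level is M06-2X/def2-TZVP//B3LYP-D3(BJ)/def2-SVP in the gas phase and the energies are given in electronic energy, unless something else is named; a barrier is counted from the complex of the two partners. Across the methods, on the geometries optimised at B3LYP-D3(BJ)/def2-SVP, the saddle point's and those of the minima on both sides, the barrier in electronic energy above the complex of the two partners in the gas phase comes to 68.2 kcal/mol at B3LYP-D3(BJ)/def2-SVP, 72.9 kcal/mol at ωB97M-V/def2-TZVP and 72.8 kcal/mol at M06-2X/def2-TZVP. The two ends of the path are separated by a 5.0 kcal/mol reaction energy in electronic energy between the minima at the two ends of the path at M06-2X/def2-TZVP//B3LYP-D3(BJ)/def2-SVP in the gas phase. The height to be judged is a 72.8 kcal/mol barrier in electronic energy above the complex of the two partners at M06-2X/def2-TZVP//B3LYP-D3(BJ)/def2-SVP in the gas phase. The blind forecast of 60.0 kcal/mol for the barrier in electronic energy above the complex of the two partners at M06-2X/def2-TZVP//B3LYP-D3(BJ)/def2-SVP in the gas phase was 12.8 kcal/mol too low.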